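What barrier and reaction energy does the calculation give for the step below, and how far do these numbers differ from one level of theory to another?

In the step `CC(C)C/[CH:1]=[CH:8]/[C:3](C)=[N+:7]=[N-:2]>>CC(C)C[C@H:1]1[CH:8]=[C:3](C)[N:7]=[N:2]1`, C1 carries an isobutyl group and a hydrogen, C8 next to it carries a hydrogen, and C3 carries a methyl group. C3 is doubly bonded to N7, and N7 is doubly bonded to N2 at the end of the chain; N7 bears the formal positive charge and N2 the formal negative one. C1-N2 forms, and the five atoms C1, C8, C3, N7 and N2 make up a ring. In the same step C1-C8 drops to a single bond, C8-C3 rises to a double bond and C3-N7 drops to a single bond. The product as drawn has no formal charges. The step drawn here, read from left to right, is a 1,5-electrocyclisation of a vinyldiazo compound to a 3H-pyrazole.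

The saddle point of this step and the minima on both sides were optimised at B3LYP-D3(BJ)/def2-SVP, and every other level named below is a single point on those geometries. How high does the saddle point stand above the reactant, what reaction energy goes with it, and what do these two numbers become at each other level? Here the level is B3LYP-D3(BJ)/def2-SVP in the gas phase, energies are told in electronic energy and a barrier is measured from the reactant at its lowest located minimum, save where something else is named.

The calculation finds for this step a barrier that comes to 25.1 kcal/mol above the reactant at its lowest located minimum, in electronic energy at B3LYP-D3(BJ)/def2-SVP in the gas phase. The drawn product comes with a -7.2 kcal/mol reaction energy between the reactant and the product, each at its lowest located minimum, in electronic energy at B3LYP-D3(BJ)/def2-SVP in the gas phase.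

What becomes of both numbers when the basis set alone is exchanged? On those geometries, the step has a barrier that comes to 25.0 kcal/mol above the reactant at its lowest located minimum, in electronic energy at B3LYP-D3(BJ)/def2-TZVP//B3LYP-D3(BJ)/def2-SVP in the gas phase. Beside that barrier stands a -7.0 kcal/mol reaction energy between the reactant and the product, each at its lowest located minimum, in electronic energy at B3LYP-D3(BJ)/def2-TZVP//B3LYP-D3(BJ)/def2-SVP in the gas phase. Set against B3LYP-D3(BJ)/def2-SVP, B3LYP-D3(BJ)/def2-TZVP//B3LYP-D3(BJ)/def2-SVP moves the barrier, counted from the reactant at its lowest located minimum, by 0.1 kcal/mol: the two values count as about the same; both barriers are in electronic energy in the gas phase.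

Next comes a different functional, with the basis set of the last level. Which numbers belong to it? On the same geometries, M06-2X/def2-TZVP has a barrier that comes to 28.8 kcal/mol above the reactant at its lowest located minimum, in electronic energy at M06-2X/def2-TZVP//B3LYP-D3(BJ)/def2-SVP in the gas phase. The step then closes with a -11.3 kcal/mol reaction energy between the reactant and the product, each at its lowest located minimum, in electronic energy at M06-2X/def2-TZVP//B3LYP-D3(BJ)/def2-SVP in the gas phase. Set against B3LYP-D3(BJ)/def2-SVP, M06-2X/def2-TZVP//B3LYP-D3(BJ)/def2-SVP raises the barrier, counted from the reactant at its lowest located minimum, by 3.7 kcal/mol; both barriers are in electronic energy in the gas phase.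

A third functional on that basis set is the one in ωB97M-V/def2-TZVP. What does it give for the step? On those geometries it has a barrier that comes to 24.9 kcal/mol above the reactant at its lowest located minimum, in electronic energy at ωB97M-V/def2-TZVP//B3LYP-D3(BJ)/def2-SVP in the gas phase. For the two minima, the calculation has a -15.7 kcal/mol reaction energy between the reactant and the product, each at its lowest located minimum, in electronic energy at ωB97M-V/def2-TZVP//B3LYP-D3(BJ)/def2-SVP in the gas phase. Set against B3LYP-D3(BJ)/def2-SVP, ωB97M-V/def2-TZVP//B3LYP-D3(BJ)/def2-SVP moves the barrier, counted from the reactant at its lowest located minimum, by 0.2 kcal/mol: the two values count as about the same; both barriers are in electronic energy in the gas phase.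

One functional remains, and it comes with both basis sets, beginning at ωB97X-D/def2-SVP. On those geometries the step carries a barrier that comes to 26.6 kcal/mol above the reactant at its lowest located minimum, in electronic energy at ωB97X-D/def2-SVP//B3LYP-D3(BJ)/def2-SVP in the gas phase. Paired with it is a -12.9 kcal/mol reaction energy between the reactant and the product, each at its lowest located minimum, in electronic energy at ωB97X-D/def2-SVP//B3LYP-D3(BJ)/def2-SVP in the gas phase. Set against B3LYP-D3(BJ)/def2-SVP, ωB97X-D/def2-SVP//B3LYP-D3(BJ)/def2-SVP raises the barrier, counted from the reactant at its lowest located minimum, by 1.5 kcal/mol; both barriers are in electronic energy in the gas phase.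

Then ωB97X-D/def2-TZVP takes the place of that level, again on the same geometries. Here the step has a barrier that comes to 26.9 kcal/mol above the reactant at its lowest located minimum, in electronic energy at ωB97X-D/def2-TZVP//B3LYP-D3(BJ)/def2-SVP in the gas phase. Alongside it comes a -12.8 kcal/mol reaction energy between the reactant and the product, each at its lowest located minimum, in electronic energy at ωB97X-D/def2-TZVP//B3LYP-D3(BJ)/def2-SVP in the gas phase. Set against B3LYP-D3(BJ)/def2-SVP, ωB97X-D/def2-TZVP//B3LYP-D3(BJ)/def2-SVP raises the barrier, counted from the reactant at its lowest located minimum, by 1.8 kcal/mol; both barriers are in electronic energy in the gas phase.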